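`C[C:6]([CH:5]=[CH2:7])=[CH2:8].O=C[C:3](Cl)=[CH2:9]`

Let us start with the bonds, class. Two new bonds have to be made, C7-C9 and C8-C3. Read them off the labelled reaction `C[C:6]([CH:5]=[CH2:7])=[CH2:8].O=C[C:3](Cl)=[CH2:9]>>C[C:6]1=[CH:5][CH2:7][CH2:9][C@:3](Cl)(C=O)[CH2:8]1`. The diene `C[C:6]([CH:5]=[CH2:7])=[CH2:8]` carries a methyl group on C6, and its two ends are C7 and C8. The other molecule, `O=C[C:3](Cl)=[CH2:9]`, has a chlorine atom and an aldehyde group on C3, while C9 is a plain methylene end. In the drawn product C7-C5, C6-C8 and C9-C3 each drop to a single bond, and C5-C6 rises to a double bond. The product ring has six members. At the transition state the reacting atoms form a ring of six atoms, the shape is exo and the diene is s-cis.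

How high is the barrier of this step? You will see that this question has several correct answers, and that each answer needs its convention stated. Here is ours: barriers are counted from the separated molecules; unless something else is named they are given in electronic energy, in the gas phase, at ωB97M-V/def2-TZVP//B3LYP-D3(BJ)/def2-SVP. For the saddle point the calculation finds a 16.8 kcal/mol barrier in electronic energy above the separated molecules at ωB97M-V/def2-TZVP//B3LYP-D3(BJ)/def2-SVP in the gas phase.

What happens when you change the kind of energy? With the vibrations at their zero point you get an 18.3 kcal/mol barrier in electronic energy with zero-point energy above the separated molecules at ωB97M-V/def2-TZVP//B3LYP-D3(BJ)/def2-SVP in the gas phase. Next comes a 17.8 kcal/mol barrier in enthalpy above the separated molecules at ωB97M-V/def2-TZVP//B3LYP-D3(BJ)/def2-SVP in the gas phase. And the free energy? The harmonic treatment yields a 30.9 kcal/mol barrier in free energy (harmonic, 1 atm) above the separated molecules at ωB97M-V/def2-TZVP//B3LYP-D3(BJ)/def2-SVP in the gas phase. Treat the low modes differently and you have a 31.6 kcal/mol barrier in free energy (low modes after Grimme, 1 atm) above the separated molecules at ωB97M-V/def2-TZVP//B3LYP-D3(BJ)/def2-SVP in the gas phase. The standard state of a free energy for dissolved species is a fixed concentration of one mole per litre for every species, in place of a fixed gas pressure. With that state the computed value is a 29.0 kcal/mol barrier in free energy (harmonic, 1 M) above the separated molecules at ωB97M-V/def2-TZVP//B3LYP-D3(BJ)/def2-SVP in the gas phase, and with the other treatment of the low modes it is a 29.7 kcal/mol barrier in free energy (low modes after Grimme, 1 M) above the separated molecules at ωB97M-V/def2-TZVP//B3LYP-D3(BJ)/def2-SVP in the gas phase.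

Now keep the geometries and change the level of theory. Side by side, the barrier in electronic energy above the separated molecules in the gas phase, always with the saddle point and the minima on both sides as optimised at B3LYP-D3(BJ)/def2-SVP, comes to 8.9 kcal/mol at B3LYP-D3(BJ)/def2-SVP, 12.5 kcal/mol at B3LYP-D3(BJ)/def2-TZVP, 13.5 kcal/mol at M06-2X/6-311+G(d,p), 12.7 kcal/mol at M06-2X/6-31G(d) and 16.8 kcal/mol at ωB97M-V/def2-TZVP. Against the level of the geometry itself, going from B3LYP-D3(BJ)/def2-SVP to B3LYP-D3(BJ)/def2-TZVP//B3LYP-D3(BJ)/def2-SVP, in electronic energy in the gas phase, raises the barrier, counted from the separated molecules, by 3.6 kcal/mol. Likewise, going from B3LYP-D3(BJ)/def2-SVP to M06-2X/6-311+G(d,p)//B3LYP-D3(BJ)/def2-SVP, in electronic energy in the gas phase, raises the barrier, counted from the separated molecules, by 4.6 kcal/mol. With the other basis set for that functional, going from B3LYP-D3(BJ)/def2-SVP to M06-2X/6-31G(d)//B3LYP-D3(BJ)/def2-SVP, in electronic energy in the gas phase, raises the barrier, counted from the separated molecules, by 3.9 kcal/mol.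

What does a continuum solvent do to the number? For toluene, going from the gas phase to a conductor-like polarizable continuum model of toluene at B3LYP-D3(BJ)/def2-SVP, in electronic energy, moves the barrier, counted from the separated molecules, by 0.4 kcal/mol, which counts as about the same, and going from the gas phase to the SMD (solvation model based on density) continuum model of toluene at B3LYP-D3(BJ)/def2-SVP, in electronic energy, moves the barrier, counted from the separated molecules, by 0.7 kcal/mol, which counts as about the same. For acetonitrile, going from the gas phase to a conductor-like polarizable continuum model of acetonitrile at B3LYP-D3(BJ)/def2-SVP, in electronic energy, moves the barrier, counted from the separated molecules, by 0.7 kcal/mol, which counts as about the same. Finally, going from the gas phase to the SMD (solvation model based on density) continuum model of acetonitrile at B3LYP-D3(BJ)/def2-SVP, in electronic energy, lowers the barrier, counted from the separated molecules, by 1.3 kcal/mol.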